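In `C=[C:4]1[O:8][C:7](=O)[C@@:6]1(C)C(=O)N(C)C>>C=[C:4]=[C:6](C)C(=O)N(C)C.O=[C:7]=[O:8]`, the left side has a methylene group double-bonded to C4, while C6 carries a methyl group and the carbonyl carbon of a dimethylamide group. The step drawn here, read from left to right, is a loss of carbon dioxide from a 4-alkylidene beta-lactone to an allene.

The reactant `C=[C:4]1[O:8][C:7](=O)[C@@:6]1(C)C(=O)N(C)C` is a single molecule built on a four-membered ring of three carbons and one oxygen. Within that ring, O8 is the ring oxygen, bonded to C4 and to C7. C7 is the lactone carbonyl carbon, bonded to O8 and to C6 and bearing an exocyclic oxygen through a double bond. C6 is a quaternary carbon and is drawn as a stereocentre.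

The right side holds two molecules. One is the allene `C=[C:4]=[C:6](C)C(=O)N(C)C`, in which C4 is the middle carbon of a chain of three carbons joined by two double bonds, with the methylene carbon at one end and C6 at the other. The other is carbon dioxide, `O=[C:7]=[O:8]`, made up of C7, O8 and the exocyclic oxygen of the lactone carbonyl.

Two ring bonds break, C6-C7 and O8-C4, and no bond forms between atoms that were unbonded on the left. The other two ring bonds, C6-C4 and C7-O8, are single on the left, and each rises to a double bond on the right. The stereocentre drawn at C6 is absent from the allene.

In this class one molecule becomes two; everything here is at B3LYP-D3(BJ)/def2-SVP in the gas phase, the geometries and harmonic frequencies too; both reaction energies are differences between the separate, relaxed molecules of the two sides, product side less reactant side. This step's reaction energy is -1.4 kcal/mol in electronic energy and -4.5 kcal/mol with zero-point energy: a correction of -3.1 kcal/mol. The correction is a change in zero-point energy, the energy that every vibration keeps even at absolute zero: one molecule ends as two, so some vibrations have turned into free motion, and the product side holds less zero-point energy. For the 8,144 computed steps of whatever class in which one molecule becomes two, the largest with 24 non-hydrogen atoms, the correction has a median of -3.8 kcal/mol, and four in five lie between -5.0 kcal/mol and -2.4 kcal/mol; so a step of no known class is estimated by its electronic reaction energy less 3.8 kcal/mol, with 1.4 kcal/mol as the margin. Counting this class alone, 60 steps give a median correction of -3.1 kcal/mol, four in five between -3.3 kcal/mol and -2.9 kcal/mol; this step lies inside that range. The class's rule gives a further step's reaction energy with zero-point energy as its electronic reaction energy less 3.1 kcal/mol, give or take 0.2 kcal/mol, as far as that range reaches from the median; such a margin covers the correction alone and says nothing of how accurate either reaction energy is. On this step the coarser rule gives -5.2 kcal/mol against -4.5 kcal/mol computed: 0.7 kcal/mol apart, inside the coarser rule's margin of 1.4 kcal/mol. With the class's median, -1.4 kcal/mol less 3.1 kcal/mol, the estimate for this step, -4.5 kcal/mol, meets the computed value to the tenth; the nearer estimate is the class's.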